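We begin with what sits on the reacting atoms as drawn. In `Cl[C:8]([CH:9]=[C:3]=[O:5])=[O:4]`, C8 carries a chlorine and the doubly bonded O4, C9 carries one hydrogen and stands between C8 and C3, and C3 holds the doubly bonded O5. In `Cl[C:1]#[CH:6]`, C1 carries a chlorine and C6 carries a hydrogen. On the board the whole step is `Cl[C:8]([CH:9]=[C:3]=[O:5])=[O:4].Cl[C:1]#[CH:6]>>Cl[c:8]1[cH:9][c:3](=[O:5])[c:1](Cl)[cH:6][o:4]1`. As drawn, from left to right, this step is a [4+2] cycloaddition of an alpha-oxoketene with an alkyne to a 4H-pyran-4-one.

Two bonds form, O4-C6 and C3-C1. The drawn product is a six-membered ring. In that ring O4 stands between C8 and C6, C3 keeps O5, and C1 keeps its chlorine next to C3. C8-C9 gains double-bond character, C9-C3 and C8-O4 drop to single bonds, and C1-C6 drops from a triple to a double bond.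

Now let us ask what these structures lead one to anticipate. From the structures one would expect C3 to be the most electrophilic site, with O5 on it and the acyl chloride pulling through C9. The forecaster reasoned that the alkyne would be only a modest nucleophile, and that its pi electrons would be drawn toward C3. O4 should be a poor nucleophile, so it should swing in to C6 only afterwards. The forecaster expected C3-C1 to change before O4-C6. The forecaster expected one continuous motion across a single transition state, and it reasoned that a zwitterion with a vinyl cation at C6 would not be a minimum. The transition state should be central. The forecaster reasoned that the barrier would reflect a weak alkyne and a stiff acetylene that must bend.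

Let us turn to the calculation and fix our terms. The level is B3LYP-D3(BJ)/def2-SVP in the gas phase and the energies are given in electronic energy, unless something else is named; a barrier is counted from the complex of the two partners. By bond order is meant the Wiberg bond order in the IAO basis.

We watch the gaps O4-C6 and C3-C1 along the path. 3% into the stretch of the path in which the bonds change, the electronic energy at B3LYP-D3(BJ)/def2-SVP in the gas phase stands at 17.7 kcal/mol above the complex of the two partners; O4-C6 is 2.34 Å long (bond order 0.06), C3-C1 is 2.57 Å long (0.07).

Where does the transition state lie? The transition state lies at 33% of the stretch of the path in which the bonds change. The blind forecast that the transition state would be central does not hold: judged by how far the bond changes have come at the transition state, 23% on average (under 40% early, over 60% late), the transition state is early; the per cent of the stretch says where it lies on the way, which is another measure.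

How high is that saddle point? The calculation gives a 31.0 kcal/mol barrier in electronic energy above the complex of the two partners at ωB97M-V/def2-TZVP//B3LYP-D3(BJ)/def2-SVP in the gas phase. The path itself has a 24.3 kcal/mol barrier in electronic energy above the complex of the two partners at B3LYP-D3(BJ)/def2-SVP in the gas phase. The blind forecast of 24.0 kcal/mol for the barrier in electronic energy above the complex of the two partners at B3LYP-D3(BJ)/def2-SVP in the gas phase was 0.3 kcal/mol too low, which counts as a hit.

Do C3-C1 and O4-C6 change one after the other, or together? The blind forecast that C3-C1 would change before O4-C6 along the path has the numbers leaning for it: the bond orders given below put C3-C1 ahead, though its lead is not wide enough on every measure for a firm call.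

And the path as a whole, how many stages does it run in? The forecast that the path would run in one stage holds: along the path the bonds change in one stage.

We go on past the transition state and look at O4, C6, C3 and C1 again. 49% into the stretch of the path in which the bonds change, the electronic energy at B3LYP-D3(BJ)/def2-SVP in the gas phase stands at 19.9 kcal/mol above the complex of the two partners; O4-C6 is 2.03 Å long (bond order 0.40), C3-C1 is 1.97 Å long (0.52). At 49% of that stretch the path is not yet at its end: the energy there lies 70.1 kcal/mol above the minimum at the product end of the path. The step has a reaction energy in electronic energy between the minima at the two ends of the path at B3LYP-D3(BJ)/def2-SVP in the gas phase that comes to -50.2 kcal/mol.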